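`[CH3:4][OH:6].C1CC1[N:2]=[CH2:3]>>[CH2:4]=[O:6].C1CC1[NH:2][CH3:3]`

`[CH3:4][OH:6].Fc1ccccc1[N:2]=[CH2:3]>>[CH2:4]=[O:6].Fc1ccccc1[NH:2][CH3:3]`

The pair shown is made of two reactions of a single class: from left to right as drawn, an uncatalysed transfer of two hydrogens from an alcohol to an imine each time.

The single change between the two structures is the group on N2: a three-membered carbon ring in the cyclopropyl member, a benzene ring bearing fluorine in the 2-fluorophenyl member. On the left-hand side of each reaction stand two molecules: methanol, and an imine whose nitrogen N2 is double-bonded to the methylene carbon C3. On the right-hand side stand formaldehyde and a secondary amine, in which C3 has become a methyl carbon. The right-hand side has the bonds H4-C3 and H6-N2, which the left-hand side lacks, and H4-C4 and O6-H6 are gone; this is the same in both members. C4-O6 rises to a double bond, and C3-N2 drops to a single bond. The changed group stands directly on N2 on both sides, attached through one ring carbon, so it sits on an atom whose bonds change. N2 is part of the imine on the left and of the amine on the right. In the 2-fluorophenyl member the fluorine stands on the ring carbon neighbouring that attachment. The group has no bond to C4 or O6, which belong to the other molecule.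

What is compared throughout is the electronic reaction energy at B3LYP-D3(BJ)/def2-SVP; for both members the reaction energy is taken between the separate, relaxed molecules of the two sides, right-hand side less left-hand side; lower means further towards the negative; at 1.0 kcal/mol or less apart, two reaction energies are too close to call; the same structures, those optimised in the gas phase, are used in both media. The cyclopropyl member's reaction energy in the gas phase amounts to -3.4 kcal/mol, the 2-fluorophenyl member's to -10.9 kcal/mol; the difference comes to 7.5 kcal/mol, and the lower value belongs to the 2-fluorophenyl member. The reaction energies in a conductor-like polarizable continuum model of toluene are -2.7 kcal/mol (the cyclopropyl member) and -10.6 kcal/mol (the 2-fluorophenyl member); the 2-fluorophenyl member's reaction energy is the lower of the two, by 7.9 kcal/mol. The difference, the 2-fluorophenyl member's reaction energy less the cyclopropyl member's, is itself a reaction energy: that of a formal exchange, the 2-fluorophenyl member's reaction run forwards and the cyclopropyl member's run backwards. Between the gas phase and the conductor-like model of toluene the shifts in reaction energy are +0.7 kcal/mol for the cyclopropyl member, +0.3 kcal/mol for the 2-fluorophenyl member; with its sign, the difference is -7.5 kcal/mol before and -7.9 kcal/mol after the change, 0.4 kcal/mol apart. For 133 pairs from 123 reactions of the class, a pair's difference changes by a median of 0.3 kcal/mol, against 0.3 kcal/mol for a reaction energy alone, both as sizes; in eight pairs out of ten the change is 0.5 kcal/mol or less; a lower member is named in the gas phase in 91 pairs; in the conductor-like model of toluene that member stays lower in 91, gives way in none, and the call is too close in none; this pair is part of that count. For one more pair from the class, take the difference in the conductor-like model of toluene to be its value in the gas phase: within 0.5 kcal/mol of that value eight times out of ten; the lower member stays the lower in 91 of 91 pairs that can be ranked; for a single reaction energy the median shift, 0.3 kcal/mol, is not above the 0.3 kcal/mol by which a difference changes; the counts compare one setting with the other and give no verdict on the continuum model. Carried over unchanged, this pair's difference would be off by 0.4 kcal/mol, within the 0.5 kcal/mol allowed; the ranking is the same both times: the 2-fluorophenyl member lies lower in the gas phase and in the conductor-like model of toluene.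

How often such an estimate holds was counted on some computed cases of the class; for further cases it may hold less often.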